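Read what sits around the reacting atoms in this reaction: `C1COC([C:7]([CH:2]=[CH2:8])=[N+:6]=[N-:3])O1>>C1COC([C:7]2=[CH:2][CH2:8][N:3]=[N:6]2)O1`. What sits on C7? Three neighbours: N6 of the diazo group, C2 of a vinyl group, and a ring substituent. Which ring? You see a five-membered ring of two oxygen atoms and three carbon atoms, a dioxolane. It is attached through the carbon between the two oxygens, and that carbon carries one hydrogen. Each oxygen therefore stands two bonds away from C7. And the vinyl group? C2 carries one hydrogen, and C8 is a methylene end with two hydrogens. Those two atoms bear hydrogens and nothing else. N3 is the outer end of the diazo group and carries no substituent. As drawn, it bears the formal negative charge, and N6 bears the formal positive charge.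

As drawn, from left to right, this step is a 1,5-electrocyclisation of a vinyldiazo compound to a 3H-pyrazole.

What has to happen between the two drawings? Compare the connections. Start from the open chain of the reactant, which runs C8, C2, C7, N6, N3. One new bond appears: C8-N3 forms, and it joins the two ends of that chain. The product holds two five-membered rings: the dioxolane and a new one with two nitrogens side by side. Walk round the new ring and you pass C7, C2, C8, N3 and N6, then come back to C7.

What becomes of the vinyl double bond? C8-C2 drops to a single bond, and C2-C7 rises to a double bond, while C7-N6 drops to a single bond. The double bond drawn between C8 and C2 in the reactant thus stands between C2 and C7 in the product. And N6-N3? You find it drawn as a double bond on each side of the arrow, so the drawings alone tell you of no change there. Now look at the formal charges: the product carries none on either nitrogen.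

Does anything leave or move elsewhere? Reactant and product are isomers. C8 keeps its two hydrogens and C2 keeps its one. The dioxolane stays on C7, which is now a ring atom with N6 and C2 as its neighbours in the new ring.

How far a bond has come means the share that it has made of its change in Wiberg bond order between the path's two ends; energies are electronic, at B3LYP-D3(BJ)/def2-SVP, in the gas phase, counted from the minimum at the reactant end of the path. The barrier comes to 25.7 kcal/mol, the reaction energy to -6.7 kcal/mol. At the saddle point C8-N3 measures 2.21 Å (bond order 0.45). 40%: so far the forming bond has come at the saddle point; over 58 steps of the class, computed alike, the median is 41%, and the middle eight tenths run from 38% to 43%: this step lies inside that span. Of these steps the half with a reaction energy of -2.4 kcal/mol or under has its saddle points at a median of 40%, the other half at 42%: in this class the bonds have come less far at the saddle points of the steps with the lower reaction energies; this step is of the half with the lower reaction energies. The 87 classes computed alike, cut in three by their median reaction energies: in the most downhill third (-107.9 kcal/mol to -31.5 kcal/mol) the classes' saddle points lie at a median of 27%, in the middle third at 39%, in the third at the uphill end (-9.5 kcal/mol to +39.7 kcal/mol) at 51%; this step's class, at -2.4 kcal/mol, is of the last third; for related steps textbooks know this direction, the more downhill the earlier the saddle point, as the Hammond postulate. A next step of this step's class has 3 points to allow for around the class's median: eight of ten or more of its steps keep within that; less far the lower that next step's reaction energy. With the geometries unchanged, a better level, ωB97M-V/def2-TZVP, gives this step a reaction energy of -14.0 kcal/mol. At ωB97M-V/def2-TZVP the median reaction energy for this step's class would be about -9 kcal/mol in place of -2.4 kcal/mol.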